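I start where the forecaster started. The forecaster thought of a hydrogen hopping from a methyl carbon to the nitrogen next door. I read the same thing off the drawing. The reactant is `C=C(N)N(C)C`. With labels on the reacting atoms it is `C=C(N)[N:1](C)[CH3:4]`. N1 carries two methyl groups and the alkene carbon. C4 is one of those methyl carbons. H4 sits on C4. In the product, `C=C(N)[N@H+:1](C)[CH2-:4]`, the former H4 sits on N1. N1 now has a formal positive charge and C4 a formal negative one. So C4-H4 breaks. And N1-H4 forms. C4 and N1 stay bonded throughout. Nothing else in the drawing changes.

Now the forecaster's reasoning, step by step. The forecaster pictured the hydrogen bridging carbon and nitrogen in a tight ring, with no helper to carry it across. It reasoned that both partial bonds would be long and weak there. That should cost energy.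

Next, the acceptor. The forecaster argued that the lone pair on nitrogen is shared with the neighbouring double bond. The nitrogen should therefore take up a proton poorly. Taking it up would also give away that sharing, in the forecaster's view.

Next, the carbon left behind. The forecaster judged that the negative carbon would have no group to steady it. Only the attraction to the positive nitrogen beside it was expected to help. The amino group and the alkene end were expected to stand by as onlookers.

From this the forecaster concluded that the product should lie high above the reactant. The barrier would have to exceed that gap, it reasoned. That is how its guessed barrier came about.

Then the geometry. The forecaster inferred that the transition state should look like the high-lying product. It expected the breaking bond to be clearly stretched. It expected the forming bond to be the shorter of the two. It expected a late transition state.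

That is the forecast. I commit to it as told and move on to the calculation.

Geometry comes before energy. I take the breaking bond at its starting value: the optimised structure has C4-H4 measuring 1.10 Å at the reactant end of the path. At the saddle point I find C4-H4 measuring 1.48 Å at the transition state. On this bond, the forecast of 1.40 Å for C4-H4 was 0.08 Å too short, which counts as a hit.

Now the forming bond. The computed saddle point has N1-H4 measuring 1.11 Å. The forecast of 1.25 Å for N1-H4 was 0.14 Å too long, which counts as a hit. For reference, the path ends with N1-H4 measuring 1.02 Å at the product end of the path.

Now the energy. I fix the convention once: unless something else is named, an energy here is an electronic energy at M06-2X/def2-TZVP on geometries from B3LYP-D3(BJ)/def2-SVP in the gas phase, and a barrier is counted from the minimum at the reactant end of the path. The climb comes out as an 84.7 kcal/mol barrier in electronic energy above the minimum at the reactant end of the path at M06-2X/def2-TZVP//B3LYP-D3(BJ)/def2-SVP in the gas phase. For the height, then, the blind forecast of 70.0 kcal/mol for the barrier in electronic energy above the minimum at the reactant end of the path at M06-2X/def2-TZVP//B3LYP-D3(BJ)/def2-SVP in the gas phase was 14.7 kcal/mol too low.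

One question is left. Where along the change does the saddle point sit? I need bond orders for that, and the charges are IAO charges and the bond orders are of Wiberg's kind, in the IAO basis, at B3LYP-D3(BJ)/def2-SVP. In that measure, on average the two forming and breaking bonds stand at 69% of their change in bond order at the transition state. As to the position of the saddle point, the blind forecast that the transition state would be late holds: this is a late transition state.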